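In `Cc1ccc([S@H+:5][SiH2-:7])cc1>>Cc1ccc([S:5][SiH3:7])cc1`, what has to happen, and what margin do I keep on the barrier?

The bond to be made is Si7-H5, and the bond to be broken is S5-H5. The step drawn here, read from left to right, is a shift of a hydrogen from sulfur to silicon in the Lewis adduct of a silylene with a single thiol molecule, the second half of the insertion into the S-H bond, computed in the gas phase.

Start with the reactant, a single molecule built on a benzene ring that carries a methyl group and, para to it, S5. S5 bears three atoms: a ring carbon, Si7 and H5. It carries a formal positive charge, and the drawing fixes its configuration. Si7 carries a formal negative charge and bears two hydrogens beside its bond to S5. H5 is attached to S5 and is separated from Si7 by S5 alone. In the product, the new Si7-H5 bond gives Si7 three hydrogens, S5 bears just the ring carbon and Si7, and both formal charges are gone.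

In this class one molecule passes through the saddle point; level, geometries and harmonic frequencies: B3LYP-D3(BJ)/def2-SVP; an ideal gas, 298.15 K, 1 atm; barriers count from the reactant at its lowest located minimum. A free energy of activation holds more than the electronic barrier: the changes in zero-point energy and thermal enthalpy, and the entropy change times minus the temperature. This step's correction, -2.1 kcal/mol, is the barrier in free energy, 11.0 kcal/mol, less the electronic barrier, 13.1 kcal/mol. Counted over 141 of the class's steps, the correction has a median of -2.2 kcal/mol; the middle four fifths reach from -2.8 kcal/mol to -1.7 kcal/mol; the step told here lies inside that range. For a further step of the class: its electronic barrier less 2.2 kcal/mol, margin 0.6 kcal/mol: enough in at least four of five counted steps. Here: 10.9 kcal/mol with the median correction, 11.0 kcal/mol by the calculation: 0.1 kcal/mol apart, inside the margin.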